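What could the forecaster see? Only the drawn structures, the list of bonds that change, the method and the medium. No energy. No geometry. I start from the same place.

The reactant is `O=C(C/[CH:2]=[N:8]/[CH3:9])[N:4]=[CH2:3]`. The product is `O=C1C[CH:2]([N:8]=[CH2:9])[N:4]1[CH3:3]`. I read off the changes. H9 sits on the methyl carbon C9. C9-H9 breaks. C3-H9 forms at the terminal methylene carbon. C2-N4 forms, and that closes a ring. I count the ring in the product: the carbonyl carbon, the methylene carbon, C2 and N4, four atoms. C2-N8 drops to a single bond. C9-N8 rises to a double bond. C3-N4 drops to a single bond. The reacting atoms C2, N8, C9, H9, C3 and N4 make a loop of six.

Now the forecast. The forecaster pictured an intramolecular ene-type transfer that would run in one motion. It reasoned that the hydrogen would have to come from a methyl group on nitrogen, which it mistakenly took to be unactivated, though a methyl on an imine nitrogen is aza-allylic. It thought that an imine should be a poorer ene partner than an alkene. The forecaster judged the acyl imine to be a good acceptor for the hydrogen, but it expected the small ring and the poor overlap in the six-atom array to outweigh that help. The barrier was expected to lie above that of a relaxed ene reaction. On the geometry, the forecaster assumed that the hydrogen transfer would be roughly midway, so C9-H9 should be moderately stretched. It thought the short tether would pull C2 and N4 toward each other, so that the forming bond should still be long yet shorter than in an untethered closure. From a moderately stretched breaking bond and a still long forming bond the forecaster concluded that the transition state would be neither early nor late.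

Now the calculation. I take the geometry before anything else. The breaking bond begins with C9-H9 at 1.10 Å at the reactant end of the path. The optimised saddle point has C9-H9 at 1.32 Å at the transition state. For this bond, the forecast of 1.35 Å for C9-H9 is 0.03 Å longer than the calculated value and counts as a hit. Next the ring-closing bond. The same structure shows C2-N4 at 1.90 Å. The forecast of 2.05 Å for C2-N4 is 0.15 Å longer than the calculated value and counts as a hit. The receiving carbon holds C3-H9 at 1.46 Å.

How far have the bonds come? I need a definition: by bond order is meant the Wiberg bond order in the IAO basis, by charge the IAO charge, at B3LYP-D3(BJ)/def2-SVP. I find C9-H9 with a bond order of 0.53 at the transition state and C3-H9 with a bond order of 0.39. For the hydrogen, at the transition state, C9-H9 and C3-H9 are about equally far along. The ring bond appears as C2-N4 with a bond order of 0.47 at the transition state. I note that on average the three forming and breaking bonds stand at 44% of their change in bond order. On the path itself, along the path C2-N4 and C9-H9 change together, and the path runs in one stage. As to where the saddle point lies: the blind forecast that the transition state would be central holds: the transition state is central.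

Now the energies. A convention comes in here: unless something else is named, an energy here is an electronic energy at ωB97M-V/def2-TZVP on geometries from B3LYP-D3(BJ)/def2-SVP in the gas phase, and a barrier is counted from the minimum at the reactant end of the path. The two ends of the path are linked by a reaction energy in electronic energy between the minima at the two ends of the path at ωB97M-V/def2-TZVP//B3LYP-D3(BJ)/def2-SVP in the gas phase that comes to -6.3 kcal/mol. The climb comes out as a barrier of 43.0 kcal/mol in electronic energy above the minimum at the reactant end of the path at ωB97M-V/def2-TZVP//B3LYP-D3(BJ)/def2-SVP in the gas phase. Against that number, the blind forecast of 38.0 kcal/mol for the barrier in electronic energy above the minimum at the reactant end of the path at ωB97M-V/def2-TZVP//B3LYP-D3(BJ)/def2-SVP in the gas phase lies 5.0 kcal/mol under the calculated value.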